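Begin at the reactant end of the path, where no bond has started to change, and ask what can be known from the drawings alone. The reaction as drawn is `CN(C)C(=O)[CH:8]=[N+:6]=[N-:3].C[C:1]#[C:2]Br>>CN(C)C(=O)[C@H:8]1[N:6]=[N:3][C:1](C)=[C:2]1Br`. The step drawn here, read from left to right, is a 1,3-dipolar cycloaddition of a diazo compound to an alkyne.

Take the left side atom by atom. In the diazo compound, C8 carries one hydrogen and the dimethylamide group, and it is joined to N6, which is joined in turn to the terminal N3. N6 bears a formal positive charge and N3 a formal negative one. In the alkyne, a triple bond joins C1 and C2; C1 carries the methyl group and C2 carries the bromine.

Now the right side. C8, N6, N3, C1 and C2 stand in a ring of five atoms, and the formal charges are gone. Two bonds must form, C8-C2 and N3-C1. C8-N6 drops to a single bond. C2-C1 is triple on the left and double on the right. The bromine ends up on the ring carbon next to C8, the methyl group on the ring carbon next to N3.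

The drawings stop there, and three things stay open. How high is the barrier? Where on the path does the transition state lie? Do C8-C2 and N3-C1 change together, or one after the other?

A careful reader wants the terms fixed ahead of any number. Unless something else is named, an energy here is an electronic energy at B3LYP-D3(BJ)/def2-SVP in the gas phase, and a barrier is counted from the complex of the two partners. The bond orders are of Wiberg's kind, in the IAO basis.

The atoms to watch are the two pairs, C8 with C2 and N3 with C1, along with the energy that goes with their distances. In the calculation, at 24% of the stretch of the path in which the bonds change the electronic energy at B3LYP-D3(BJ)/def2-SVP in the gas phase is 23.2 kcal/mol above the complex of the two partners, with C8-C2 at 2.33 Å (bond order 0.21), N3-C1 at 2.38 Å (0.18).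

Is that the top of the climb? A claim about the top needs its own evidence, and the place of the saddle point comes next. The transition state lies at 31% of the stretch of the path in which the bonds change. Judged by how far the bond changes have come, the transition state is early.

How high, then, is that saddle point? The optimised structure stands at a barrier of 24.0 kcal/mol in electronic energy above the complex of the two partners at B3LYP-D3(BJ)/def2-SVP in the gas phase. A check at a second level gives a barrier of 26.2 kcal/mol in electronic energy above the complex of the two partners at ωB97M-V/def2-TZVP//B3LYP-D3(BJ)/def2-SVP in the gas phase.

That leaves the question of the two new bonds. Does the path break into separate parts? Along the path the bonds change in one stage. A sceptic still asks for a mark on each bond, a place on the path that can be read for it alone. C8-C2 is half changed at 44% of the stretch of the path in which the bonds change, and N3-C1 is half changed at 55% of that stretch.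

What remains to inspect is the ring itself. How do the two new bonds stand at the close of the stretch? At 98% of the stretch of the path in which the bonds change the electronic energy at B3LYP-D3(BJ)/def2-SVP in the gas phase is 30.2 kcal/mol below the complex of the two partners, with C8-C2 at 1.54 Å (bond order 0.98), N3-C1 at 1.55 Å (0.98). The point at 98% of that stretch is not the path's end: its energy stands 11.1 kcal/mol above the minimum at the product end of the path. Between its two ends the path carries a reaction energy in electronic energy between the minima at the two ends of the path at B3LYP-D3(BJ)/def2-SVP in the gas phase that comes to -41.3 kcal/mol.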